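Which bonds have to change in `CC(C)(C)[C:9]1=[C:6](Cl)[CH2:5][O:4][C:8](=O)[CH2:7]1>>CC(C)(C)[C:9]([C:6](Cl)=[CH2:5])=[CH2:7].O=[C:8]=[O:4]`? C7-C8 breaks and C5-O4 breaks. C7-C9 rises to a double bond, C6-C5 rises to a double bond, O4-C8 rises to a double bond, and C9-C6 drops to a single bond. The drawn ring has six atoms, C5, O4, C8, C7, C9 and C6, and it opens into two molecules. C8 leaves with O4 and the carbonyl oxygen as carbon dioxide, while C5, C6, C9 and C7 remain as the four-carbon chain of the diene, with the chlorine on C6 and the tert-butyl group on C9.

As drawn, from left to right, this step is a retro-hetero-Diels-Alder loss of carbon dioxide from a 3,6-dihydro-2-pyranone to a diene.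

What has to be known here? How high is the saddle point above the reactant, and on which side of zero does the reaction energy lie? A sceptic then asks a further question: how far do those two numbers differ from one level to another?

The saddle point and the minima on both sides were optimised at B3LYP-D3(BJ)/def2-SVP, and each other level named here is a single point on those optimised structures. What follows is electronic energy at B3LYP-D3(BJ)/def2-SVP in the gas phase wherever nothing else is named, with each barrier counted from the reactant at its lowest located minimum. The calculation finds a 40.3 kcal/mol barrier in electronic energy above the reactant at its lowest located minimum at B3LYP-D3(BJ)/def2-SVP in the gas phase. Between the two sides stands a reaction energy of 3.2 kcal/mol in electronic energy between the separate, relaxed molecules of the two sides at B3LYP-D3(BJ)/def2-SVP in the gas phase.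

What becomes of these numbers when only the basis set changes, to B3LYP-D3(BJ)/def2-TZVP? The saddle point now carries a 37.5 kcal/mol barrier in electronic energy above the reactant at its lowest located minimum at B3LYP-D3(BJ)/def2-TZVP//B3LYP-D3(BJ)/def2-SVP in the gas phase. The two sides are separated by a reaction energy of -3.6 kcal/mol in electronic energy between the separate, relaxed molecules of the two sides at B3LYP-D3(BJ)/def2-TZVP//B3LYP-D3(BJ)/def2-SVP in the gas phase. And the shift? Set against B3LYP-D3(BJ)/def2-SVP, B3LYP-D3(BJ)/def2-TZVP//B3LYP-D3(BJ)/def2-SVP lowers the barrier, counted from the reactant at its lowest located minimum, by 2.9 kcal/mol, both in electronic energy in the gas phase.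

What of ωB97X-D/6-311+G(d,p)? Single points there yield a 43.9 kcal/mol barrier in electronic energy above the reactant at its lowest located minimum at ωB97X-D/6-311+G(d,p)//B3LYP-D3(BJ)/def2-SVP in the gas phase, and the two sides show a reaction energy of 0.0 kcal/mol in electronic energy between the separate, relaxed molecules of the two sides at ωB97X-D/6-311+G(d,p)//B3LYP-D3(BJ)/def2-SVP in the gas phase. Set against B3LYP-D3(BJ)/def2-SVP, ωB97X-D/6-311+G(d,p)//B3LYP-D3(BJ)/def2-SVP raises the barrier, counted from the reactant at its lowest located minimum, by 3.5 kcal/mol, both in electronic energy in the gas phase.

What does a second basis set do here, at ωB97X-D/def2-TZVP? The step has a 45.0 kcal/mol barrier in electronic energy above the reactant at its lowest located minimum at ωB97X-D/def2-TZVP//B3LYP-D3(BJ)/def2-SVP in the gas phase, beside a reaction energy of -0.3 kcal/mol in electronic energy between the separate, relaxed molecules of the two sides at ωB97X-D/def2-TZVP//B3LYP-D3(BJ)/def2-SVP in the gas phase. Set against B3LYP-D3(BJ)/def2-SVP, ωB97X-D/def2-TZVP//B3LYP-D3(BJ)/def2-SVP raises the barrier, counted from the reactant at its lowest located minimum, by 4.7 kcal/mol, both in electronic energy in the gas phase.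

What if the basis set stays and the functional changes, to ωB97M-V/def2-TZVP? The same saddle point has a 45.6 kcal/mol barrier in electronic energy above the reactant at its lowest located minimum at ωB97M-V/def2-TZVP//B3LYP-D3(BJ)/def2-SVP in the gas phase, and the two sides have a reaction energy of 1.3 kcal/mol in electronic energy between the separate, relaxed molecules of the two sides at ωB97M-V/def2-TZVP//B3LYP-D3(BJ)/def2-SVP in the gas phase. Set against B3LYP-D3(BJ)/def2-SVP, ωB97M-V/def2-TZVP//B3LYP-D3(BJ)/def2-SVP raises the barrier, counted from the reactant at its lowest located minimum, by 5.3 kcal/mol, both in electronic energy in the gas phase.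

What does the last of them, M06-2X/6-311+G(d,p), give? The answer for the saddle point is a 46.4 kcal/mol barrier in electronic energy above the reactant at its lowest located minimum at M06-2X/6-311+G(d,p)//B3LYP-D3(BJ)/def2-SVP in the gas phase, and for the two sides a reaction energy of 1.2 kcal/mol in electronic energy between the separate, relaxed molecules of the two sides at M06-2X/6-311+G(d,p)//B3LYP-D3(BJ)/def2-SVP in the gas phase. Set against B3LYP-D3(BJ)/def2-SVP, M06-2X/6-311+G(d,p)//B3LYP-D3(BJ)/def2-SVP raises the barrier, counted from the reactant at its lowest located minimum, by 6.1 kcal/mol, both in electronic energy in the gas phase.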